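How high is the barrier for opening this four-membered ring, and which number should I quote?

Begin with the drawing: `N#CC[C:7]1=[CH:5][C:6](=O)[C@@H:9]1Cl>>N#CC/[C:7]([CH:5]=[C:6]=O)=[CH:9]/Cl`. The ring holds four carbons. C9 is the saturated ring carbon and bears the chlorine. C6 carries the carbonyl oxygen, C5 bears one hydrogen, and C7 bears the cyanomethyl group. Going across the arrow, C6-C9 breaks, C7-C9 rises to a double bond, C5-C7 drops to a single bond, and C6-C5 gains double-bond character.

As drawn, from left to right, this step is an electrocyclic ring opening of a cyclobutenone to a vinylketene.

From the structures one would expect the chlorine on C9 to matter more for the barrier than the cyanomethyl group on C7. The forecaster reasoned that the chlorine would turn inward as the ring opened. It argued that this would be the less favourable rotation, and that the filled orbitals of the chlorine would repel the breaking bond. The forecaster expected a barrier above that of an unsubstituted cyclobutenone. It expected the product to lie above the reactant. The forecaster reasoned that opening the ring would not pay for forming the ketene and for the cost of the inward chlorine.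

Now to your second question, since one saddle point can carry several barrier numbers, each correct for its own kind of energy and its own zero. For everything below, the level is ωB97M-V/def2-TZVP//B3LYP-D3(BJ)/def2-SVP in the gas phase and the energies are given in electronic energy, unless something else is named; a barrier is counted from the reactant at its lowest located minimum.

The calculation assigns this opening a 35.8 kcal/mol barrier in electronic energy above the reactant at its lowest located minimum at ωB97M-V/def2-TZVP//B3LYP-D3(BJ)/def2-SVP in the gas phase. On the height of the climb, the blind forecast of 34.0 kcal/mol for the barrier in electronic energy above the reactant at its lowest located minimum at ωB97M-V/def2-TZVP//B3LYP-D3(BJ)/def2-SVP in the gas phase lies 1.8 kcal/mol under the calculated value and counts as a hit.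

Now walk through the kinds of energy. The first correction brings a 34.1 kcal/mol barrier in electronic energy with zero-point energy above the reactant at its lowest located minimum at ωB97M-V/def2-TZVP//B3LYP-D3(BJ)/def2-SVP in the gas phase. Next comes a 34.1 kcal/mol barrier in enthalpy above the reactant at its lowest located minimum at ωB97M-V/def2-TZVP//B3LYP-D3(BJ)/def2-SVP in the gas phase.

The free energy of activation is the free-energy difference between the saddle point and the reactant, the quantity that enters a rate. For this step the value is a 33.8 kcal/mol barrier in free energy (harmonic, 1 atm) above the reactant at its lowest located minimum at ωB97M-V/def2-TZVP//B3LYP-D3(BJ)/def2-SVP in the gas phase. Going from electronic energy to free energy (harmonic, 1 atm) at B3LYP-D3(BJ)/def2-SVP in the gas phase lowers the barrier, counted from the reactant at its lowest located minimum, by 2.0 kcal/mol. With the low modes treated in the other way, the result is a 33.9 kcal/mol barrier in free energy (low modes after Grimme, 1 atm) above the reactant at its lowest located minimum at ωB97M-V/def2-TZVP//B3LYP-D3(BJ)/def2-SVP in the gas phase. Changing the standard state brings a 33.8 kcal/mol barrier in free energy (harmonic, 1 M) above the reactant at its lowest located minimum at ωB97M-V/def2-TZVP//B3LYP-D3(BJ)/def2-SVP in the gas phase and a 33.9 kcal/mol barrier in free energy (low modes after Grimme, 1 M) above the reactant at its lowest located minimum at ωB97M-V/def2-TZVP//B3LYP-D3(BJ)/def2-SVP in the gas phase.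

Where does the count start? The minimum at the reactant end of the path is a starting point of its own, and from there the calculation has a 35.8 kcal/mol barrier in electronic energy above the minimum at the reactant end of the path at ωB97M-V/def2-TZVP//B3LYP-D3(BJ)/def2-SVP in the gas phase.

And where does the step lead?

The path ends at a reaction energy of -3.2 kcal/mol in electronic energy between the minima at the two ends of the path at ωB97M-V/def2-TZVP//B3LYP-D3(BJ)/def2-SVP in the gas phase. The calculation also has a reaction energy of -3.2 kcal/mol in electronic energy between the separate, relaxed molecules of the two sides at ωB97M-V/def2-TZVP//B3LYP-D3(BJ)/def2-SVP in the gas phase. The smaller basis has a reaction energy of -6.2 kcal/mol in electronic energy between the minima at the two ends of the path at B3LYP-D3(BJ)/def2-SVP in the gas phase. The blind forecast of 6.0 kcal/mol for the reaction energy in electronic energy between the separate, relaxed molecules of the two sides at ωB97M-V/def2-TZVP//B3LYP-D3(BJ)/def2-SVP in the gas phase lies 9.2 kcal/mol over the calculated value.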